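`N#CC[C:7](/[CH:2]=[CH:3]/CCC[CH:5]=[CH2:4])=[CH2:1]`

What sits on the reacting atoms, going by the drawing alone? C7 carries a cyano group on a methylene, and it is double-bonded to the methylene end C1. C7 is also joined to C2, and C2 is double-bonded to C3. C3 bears a chain of three methylene groups that runs to C5, and C5 is double-bonded to the methylene end C4. The reaction as drawn is `N#CC[C:7](/[CH:2]=[CH:3]/CCC[CH:5]=[CH2:4])=[CH2:1]>>N#CC[C:7]1=[CH:2][C@@H:3]2CCC[C@H:5]2[CH2:4][CH2:1]1`.

As drawn, from left to right, this step is an intramolecular Diels-Alder reaction.

Two new bonds are drawn: C3-C5 forms, and C1-C4 forms. C2-C7 rises to a double bond. C3-C2 drops to a single bond, C7-C1 drops to a single bond, and C5-C4 drops to a single bond. The drawn product holds a six-membered ring fused to a five-membered ring, and the cyano group still stands on its methylene.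

The forecaster reasoned that neither partner was electronically activated. It thought the methylene insulated the cyano group from the diene. Proximity from the tether would have to carry the reaction, so the barrier should be that of an unactivated thermal reaction. The forecaster expected the tether to bring C3 and C5 together first, so C3-C5 should run ahead of C1-C4. The forecaster expected a single event with one transition state, and that state should sit roughly midway in bond making.

The level is B3LYP-D3(BJ)/def2-SVP in the gas phase, the energies are given in electronic energy and a barrier is counted from the minimum at the reactant end of the path, unless something else is named. Bond orders are Wiberg bond orders in the IAO basis.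

What separates C3 from C5, and C1 from C4? The point at 3% of the stretch of the path in which the bonds change has an electronic energy at B3LYP-D3(BJ)/def2-SVP in the gas phase of 9.7 kcal/mol above the minimum at the reactant end of the path, with 2.64 Å for C3-C5 (bond order 0.06), 2.73 Å for C1-C4 (0.06).

Where does the transition state lie? The transition state lies at 45% of the stretch of the path in which the bonds change.

How high is that saddle? The calculation arrives at a barrier of 24.4 kcal/mol at ωB97M-V/def2-TZVP//B3LYP-D3(BJ)/def2-SVP in the gas phase, in electronic energy, above the minimum at the reactant end of the path. Beside it stands a barrier of 19.6 kcal/mol at B3LYP-D3(BJ)/def2-SVP in the gas phase, in electronic energy, above the minimum at the reactant end of the path. The blind forecast of 27.0 kcal/mol for the barrier in electronic energy above the minimum at the reactant end of the path at B3LYP-D3(BJ)/def2-SVP in the gas phase turned out 7.4 kcal/mol too high.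

Next, the position of this saddle: the blind forecast that the transition state would be central does not hold: the two forming bonds have made 36% of their change in bond order at the transition state, on average: by that measure (under 40% early, over 60% late) it is early; where it lies on the way, in per cent of the stretch, is another measure.

Do C3-C5 and C1-C4 change together or one after the other? C1-C4 and C3-C5 are about equally far along at the transition state. Each bond has its own mark on the stretch: C3-C5 has made half of its change by 56% of the stretch of the path in which the bonds change, and C1-C4 has made half of its change by 52% of that stretch. The blind forecast that C3-C5 would change before C1-C4 along the path stays open: the calculation does not settle it.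

And the shape of the path? The forecast that the path would run in one stage holds: along the path the bonds change in one stage.

What do C3-C5 and C1-C4 look like beyond the saddle? The point at 74% of the stretch of the path in which the bonds change has an electronic energy at B3LYP-D3(BJ)/def2-SVP in the gas phase of 4.6 kcal/mol above the minimum at the reactant end of the path, with 1.95 Å for C3-C5 (bond order 0.73), 1.90 Å for C1-C4 (0.82).

At 74% of that stretch the path is not yet at its end: the energy there lies 41.0 kcal/mol above the minimum at the product end of the path.

The calculation closes with a -36.4 kcal/mol reaction energy at B3LYP-D3(BJ)/def2-SVP in the gas phase, in electronic energy, between the minima at the two ends of the path.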